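The question is how high the barrier of this step stands and on which choices that height depends. In `CS(=O)(=O)/[CH:9]=[CH:4]/[CH:3]=[CH2:8].O=[N+]([O-])[C:5]#[C:1]C(F)(F)F>>CS(=O)(=O)[C@@H:9]1[CH:4]=[CH:3][CH2:8][C:1](C(F)(F)F)=[C:5]1[N+](=O)[O-]`, the methylsulfonyl group sits on C9, at one end of the chain C9, C4, C3, C8, and the other end, C8, is a bare methylene. On the alkyne, C5 carries the nitro group and C1 the trifluoromethyl group. As drawn, from left to right, this step is a Diels-Alder reaction with an alkyne as the dienophile. Two bonds form, C8-C1 and C9-C5, and the reacting atoms make a ring of six atoms at the transition state. C3-C4 rises to a double bond, while C4-C9 and C8-C3 each drop to a single bond and C1-C5 drops from a triple to a double bond.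

The forecaster reasoned that the nitro and trifluoromethyl groups should make the triple bond an excellent acceptor. The forecaster reasoned that the sulfonyl group would drain the diene as well, and that this mismatch should remove much of the donor-acceptor stabilisation. It expected repulsion between the sulfonyl and nitro groups at the new C9-C5 bond. It also expected the alkyne carbons to bend more than alkene carbons would. A barrier somewhat above that of a typical activated case was therefore expected. For the reaction energy the forecaster reasoned that two pi bonds would give way to two sigma bonds and that consuming the triple bond should release extra energy. It expected a strongly negative value with a slight penalty from the close sulfonyl and nitro groups.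

The setting, unless another is named: electronic energy, ωB97M-V/def2-TZVP//B3LYP-D3(BJ)/def2-SVP, the gas phase, with a barrier measured from the separated molecules. The saddle point stands at a 12.8 kcal/mol barrier at ωB97M-V/def2-TZVP//B3LYP-D3(BJ)/def2-SVP in the gas phase, in electronic energy, above the separated molecules. On the height of this climb, the blind forecast of 22.0 kcal/mol for the barrier in electronic energy above the separated molecules at ωB97M-V/def2-TZVP//B3LYP-D3(BJ)/def2-SVP in the gas phase proved 9.2 kcal/mol too high.

Zero-point energy is the vibrational energy that a molecule keeps even at absolute zero. Including it gives a 14.0 kcal/mol barrier at ωB97M-V/def2-TZVP//B3LYP-D3(BJ)/def2-SVP in the gas phase, in electronic energy with zero-point energy, above the separated molecules. Next in line is a 13.5 kcal/mol barrier at ωB97M-V/def2-TZVP//B3LYP-D3(BJ)/def2-SVP in the gas phase, in enthalpy, above the separated molecules. The free energy opens with a 28.4 kcal/mol barrier at ωB97M-V/def2-TZVP//B3LYP-D3(BJ)/def2-SVP in the gas phase, in free energy (harmonic, 1 atm), above the separated molecules. The change of standard state then brings a 26.5 kcal/mol barrier at ωB97M-V/def2-TZVP//B3LYP-D3(BJ)/def2-SVP in the gas phase, in free energy (harmonic, 1 M), above the separated molecules. With the low modes treated after Grimme as well, the step shows a 27.1 kcal/mol barrier at ωB97M-V/def2-TZVP//B3LYP-D3(BJ)/def2-SVP in the gas phase, in free energy (low modes after Grimme, 1 M), above the separated molecules.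

The functional and basis set can be varied as well. With the saddle point and the minima on both sides kept as optimised at B3LYP-D3(BJ)/def2-SVP, the barrier in electronic energy above the separated molecules in the gas phase comes to 4.3 kcal/mol at B3LYP-D3(BJ)/def2-SVP, 8.6 kcal/mol at M06-2X/6-31G(d), 12.3 kcal/mol at M06-2X/def2-TZVP, 7.8 kcal/mol at PBE0-D3(BJ)/def2-TZVP and 12.8 kcal/mol at ωB97M-V/def2-TZVP.

Continuum solvent enters last, and the barrier, counted from the separated molecules, moves by 0.5 kcal/mol on the way from the gas phase into a conductor-like polarizable continuum model of acetonitrile, at B3LYP-D3(BJ)/def2-SVP, in electronic energy: the two values count as about the same. For the other solvent, the barrier, counted from the separated molecules, moves by 0.3 kcal/mol on the way from the gas phase into a conductor-like polarizable continuum model of toluene, at B3LYP-D3(BJ)/def2-SVP, in electronic energy: the two values count as about the same.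

The path ends at a reaction energy of -81.2 kcal/mol at ωB97M-V/def2-TZVP//B3LYP-D3(BJ)/def2-SVP in the gas phase, in electronic energy, between the minima at the two ends of the path. The calculation also yields a reaction energy of -84.1 kcal/mol at ωB97M-V/def2-TZVP//B3LYP-D3(BJ)/def2-SVP in the gas phase, in electronic energy, between the separate, relaxed molecules of the two sides. The blind forecast of -42.0 kcal/mol for the reaction energy in electronic energy between the separate, relaxed molecules of the two sides at ωB97M-V/def2-TZVP//B3LYP-D3(BJ)/def2-SVP in the gas phase proved 42.1 kcal/mol too high.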